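Groups around the reacting atoms, straight off the drawing: `C1CC(CCC1)n1c(N(C[CH:7]=[CH2:5])C(=O)Cn2nnc(n2)-c2ccccc2)[c:3]c(n1)C1(C(F)(F)F)CC1>>C1CC1(C(F)(F)F)c1[c:3]2[C@@H:7](CN(c2n(n1)C1CCCCC1)C(Cn1nc(-c2ccccc2)nn1)=O)[CH2:5]`. C3 is the radical carbon of the pyrazole ring. One ring neighbour of C3 carries the cyclopropyl ring with its trifluoromethyl group. The other ring neighbour carries the amide nitrogen, and the ring nitrogen next to that carbon carries the cyclohexyl group. The amide nitrogen bears the allyl group, whose internal carbon is C7 and whose terminal methylene is C5. C7-C3 forms and C5-C7 becomes a single bond, and the product has its radical on C5.

Read left to right, the step is a five-membered ring closure by an aryl radical onto an allyl group.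

The forecaster reasoned that a very reactive radical meeting a terminal alkene should give an early transition state with a long forming bond. It expected the short tether to make that bond slightly tighter than in an addition between two separate molecules. The forecaster reasoned that simple aryl radicals would close easily onto tethered alkenes, and it argued that several features should raise the barrier here. It thought the splayed angles of the five-membered aromatic ring would hold the radical orbital and the tether farther from the alkene. The forecaster expected the amide nitrogen to stiffen the tether. The forecaster assumed that freezing the rotations of the tether would add an entropic cost.

Now the geometry. The computation yields C7-C3 at 2.23 Å at the transition state, next to C5-C7 measuring 1.35 Å at the saddle point. The guess of 2.25 Å for C7-C3 lay 0.02 Å too long. For comparison, the two outer structures have C5-C7 at 1.32 Å at the start of the path, then C5-C7 measuring 1.48 Å at the product end and C7-C3 measuring 1.52 Å at the path's product end.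

How high is the climb? Values are gas-phase free energy (Grimme's treatment of low modes, at 298 K and 1 atm), measured from the minimum at the start of the path. The neural network potential OrbMol v2 produced the coordinates and energies. The step comes out with a barrier of 8.2 kcal/mol. The blind forecast of 9.0 kcal/mol for the barrier ended up 0.8 kcal/mol too high. Where the step finishes is given by a reaction energy of -23.7 kcal/mol between the minima at either end. The path started from a single starting conformer. The potential stands in for ωB97M-V in def2-TZVPD.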